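On the triazine `COC(=O)O[c:6]1nc[cH:7][n:4][n:8]1`, C6 carries the methyl carbonate group through an oxygen, and its ring neighbours are N8 and an unlabelled ring nitrogen. C7 carries a hydrogen, and its ring neighbours are N4 and an unlabelled ring carbon with a hydrogen of its own. On the alkyne `[CH:3]#[C:5]c1ccccc1F`, C5 carries a phenyl ring with fluorine on the ortho carbon, next to the point of attachment, and C3 is the terminal carbon with one hydrogen. The reaction as drawn is `COC(=O)O[c:6]1nc[cH:7][n:4][n:8]1.Fc1ccccc1[C:5]#[CH:3]>>COC(=O)O[c:6]1nc[cH:7][cH:3][c:5]1-c1ccccc1F.[N:4]#[N:8]`.

As drawn, from left to right, this step is a Diels-Alder reaction of a triazine or pyridazine with an alkyne in which dinitrogen leaves in the same kinetic step. From the saddle point the path followed at this level leads down to the aromatic ring and dinitrogen and passes the bicyclic adduct's geometry without stopping at a minimum.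

The triazine ring has six atoms, three of them nitrogen. N4 and N8 are bonded to each other, and the carbons attached to them, C7 and C6, stand opposite each other across the ring. Two bonds form: C6-C5 joins the carbon with the carbonate group to the carbon with the aryl ring, and C7-C3 joins the two carbons that carry hydrogen. Two bonds break, C6-N8 and N4-C7, and these cut N4 and N8 out of the ring. Those two atoms make up `[N:4]#[N:8]`, with N8-N4 as its triple bond. C5-C3, drawn as a triple bond in the alkyne, is a ring bond in `COC(=O)O[c:6]1nc[cH:7][cH:3][c:5]1-c1ccccc1F`. The new ring has six atoms, one of them nitrogen. In it, C6 bears the carbonate group, its neighbour C5 bears the aryl ring, and C3 and C7 each bear a hydrogen.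

One level throughout, B3LYP-D3(BJ)/def2-SVP, gas phase, geometries and harmonic frequencies included; in this class two molecules meet at the saddle point; each barrier is taken from the separated molecules. The energy that vibrations keep at absolute zero, the zero-point energy, differs between starting point and saddle point: that difference is added to the electronic barrier. This step shows 16.9 kcal/mol as electronic barrier and 17.4 kcal/mol with zero-point energy, hence a correction of +0.5 kcal/mol. In the 296 steps counted for this class the median correction is +0.8 kcal/mol, four in five from +0.5 kcal/mol to +1.1 kcal/mol; this step's correction lies at the lower end of that range. Once 0.8 kcal/mol was added, the electronic barrier came within the margin, 0.3 kcal/mol, of the barrier with zero-point energy in at least four of five counted steps; estimate a further step likewise. On this step the rule predicts 17.7 kcal/mol, the calculation finds 17.4 kcal/mol, 0.3 kcal/mol away, inside the margin. On the same geometries the more reliable ωB97M-V/def2-TZVP gives this step an electronic barrier of 24.0 kcal/mol.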